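Question: which bonds change between the labelled atoms in `CC[C:4]#[N+:2][CH2-:7].NC(=O)[CH:8]=[CH2:1]>>CC[C:4]1=[N:2][CH2:7][CH2:1][C@@H:8]1C(N)=O`, and how far does the barrier of this step depend on the method of calculation?

An ethyl group sits on C4 of `[CH2-][N+]#CCC`, and a carboxamide group sits on C8 of `C=CC(N)=O`. The step drawn here, read from left to right, is a 1,3-dipolar cycloaddition of a nitrile ylide to an alkene.

The nitrile ylide is a chain of three heavy atoms: C4, N2 and C7. C4 carries the ethyl group and no hydrogen, and a triple bond links it to N2. N2 bears a formal positive charge. C7 is a methylene end with two hydrogens and a formal negative charge, and a single bond links it to N2. The two formal charges cancel, and the molecule as a whole is neutral.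

The alkene is acrylamide. C8 bears one hydrogen and the carboxamide group, whose carbonyl carbon is bonded directly to C8 and whose nitrogen carries two hydrogens. C1 is a methylene end with two hydrogens. Neither C1 nor C7 bears any substituent.

Two bonds form in the same step. C4-C8 forms between the ethyl-bearing carbon of the ylide and the amide-bearing carbon of the alkene, and C7-C1 forms between the two methylene ends. C8-C1 drops to a single bond. The ylide contributes three ring atoms and the alkene two, so a ring of five atoms closes.

The product `CC[C:4]1=[N:2][CH2:7][CH2:1][C@@H:8]1C(N)=O` is new in that five-membered ring, which holds one nitrogen and a double bond between C4 and N2. The formal charges are gone, and C8 is a new stereocentre with the configuration drawn.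

On geometries from B3LYP-D3(BJ)/def2-SVP throughout: electronic energies in the gas phase, with barriers from the complex of the two partners. A complex of the two molecules lies 6.1 kcal/mol below them at B3LYP-D3(BJ)/def2-SVP, and the saddle point 2.6 kcal/mol below them: counted from the separated molecules the barrier would be negative, so the barriers here count from the complex. One caution: in a basis of this size each partner borrows the other's basis functions once the two are close, which lowers the complex and the transition state by a few kcal/mol against the separated molecules (basis-set superposition). Between B3LYP-D3(BJ)/def2-SVP and ωB97M-V/def2-TZVP this step's barrier moves by +0.5 kcal/mol: from 3.5 kcal/mol to 4.0 kcal/mol. For that change the class's median is +1.3 kcal/mol over 193 steps computed alike; eight of ten lie between +0.5 kcal/mol and +1.9 kcal/mol; this step lies at the lower edge of that span. Add the class's median to a barrier at B3LYP-D3(BJ)/def2-SVP: in eight of ten or more of these steps the sum lay within 0.8 kcal/mol of the barrier at ωB97M-V/def2-TZVP; on a next step of the class allow for as much. For this step the sum is 4.8 kcal/mol and the barrier at ωB97M-V/def2-TZVP 4.0 kcal/mol: 0.8 kcal/mol apart, within the allowance; with nothing added the two barriers lie 0.5 kcal/mol apart; this step is itself among the 193 steps counted.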